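The task is to trace the reaction `Cl[C:5]#[N+:9][N-:4]c1ccccc1.COCC[C:1]#[CH:3]>>COCC[c:1]1[c:5](Cl)[n:9][n:4](-c2ccccc2)[cH:3]1` along its path, from the structures to the bonds that change, and to say where the transition state lies and how high the barrier is.

As drawn, from left to right, this step is a 1,3-dipolar cycloaddition of a nitrile imine to an alkyne.

The answer opens at the reactant end of the path, with the structures as drawn. One reactant is `Cl[C:5]#[N+:9][N-:4]c1ccccc1`. In it C5 carries the chlorine and is drawn with a triple bond to N9, which bears a formal positive charge. N9 is joined by a single bond to N4, which bears a formal negative charge and carries the phenyl ring. The other reactant is `COCC[C:1]#[CH:3]`. There C1 carries a chain of two methylene groups that ends in a methoxy group, and C3 is the terminal carbon with its hydrogen; C1-C3 is drawn as a triple bond. C5 and N4 are the two ends of a chain of three atoms with N9 in the middle, and C1 and C3 are the two ends of the alkyne. At this end of the path the drawing shows no link between the two molecules.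

The product as drawn is `COCC[c:1]1[c:5](Cl)[n:9][n:4](-c2ccccc2)[cH:3]1`. Two bonds form: C5-C1 and N4-C3. They close a ring of five atoms, C1, C5, N9, N4 and C3. In that ring the chlorine sits on C5, the phenyl ring on N4, the chain on C1 and the hydrogen on C3. C5-N9, N9-N4 and C1-C3 stand in the ring as well. The formal charges on N9 and N4 are absent from the drawn product.

Two conventions apply to the path. For what comes, the level is B3LYP-D3(BJ)/def2-SVP in the gas phase, the energies are given in electronic energy and a barrier is counted from the complex of the two partners, unless something else is named. In the same way, by bond order is meant the Wiberg bond order in the IAO basis.

The pairs to look at are C5 with C1 and N4 with C3. For them the calculation finds that at 2% of the stretch of the path in which the bonds change, the electronic energy at B3LYP-D3(BJ)/def2-SVP in the gas phase is 7.6 kcal/mol above the complex of the two partners, with C5-C1 at 2.63 Å (bond order 0.07), N4-C3 at 2.67 Å (0.06).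

Where does the transition state lie? 21% of the stretch of the path in which the bonds change lies before the transition state.

How high is the barrier at that point? The saddle point carries a 9.1 kcal/mol barrier in electronic energy above the complex of the two partners at B3LYP-D3(BJ)/def2-SVP in the gas phase. Alongside it stands an 11.3 kcal/mol barrier in electronic energy above the complex of the two partners at ωB97M-V/def2-TZVP//B3LYP-D3(BJ)/def2-SVP in the gas phase.

Is this transition state early or late? Early or late is judged here by the bond orders: on average the two forming bonds have come 14% of their way at the transition state (early under 40%, late over 60%), which makes it early; the place on the way, in per cent of the stretch, is a second measure.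

Along the path the bonds change in one stage.

Attention returns to C5-C1 and N4-C3. At 25% of the stretch of the path in which the bonds change, the electronic energy at B3LYP-D3(BJ)/def2-SVP in the gas phase is 8.8 kcal/mol above the complex of the two partners, with C5-C1 at 2.31 Å (bond order 0.24), N4-C3 at 2.44 Å (0.19). At 25% of that stretch the path is not yet at its end: the energy there lies 115.0 kcal/mol above the minimum at the product end of the path. The calculation gives a reaction energy that comes to -106.2 kcal/mol in electronic energy between the minima at the two ends of the path at B3LYP-D3(BJ)/def2-SVP in the gas phase.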